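Which nitrogen of a sulfonyl azide ends up on the ring carbon of an exocyclic methylene lactone? A synthetic chemist starts by drawing the two partners, `CS(=O)(=O)[N:9]=[N+:5]=[N-:3]` and `O=C1OCC[C:7]1=[CH2:2]`. In the azide, N9 carries the methanesulfonyl group, N5 sits in the middle of the chain and N3 is the bare terminal nitrogen. The lactone is a five-membered ring, and its alkene has two quite different ends: C7 is a ring carbon bonded to the carbonyl carbon, while C2 is a plain methylene end.

The two ends of the azide chain have to bond to the two alkene carbons, and that can be done in two ways. The substituted carbon at terminal nitrogen path joins N3 to C7 and N9 to C2, as drawn in `CS(=O)(=O)[N:9]=[N+:5]=[N-:3].O=C1OCC[C:7]1=[CH2:2]>>CS(=O)(=O)[N:9]1[N:5]=[N:3][C@:7]2(CCOC2=O)[CH2:2]1`. The substituted carbon at substituted nitrogen path swaps the partners: N9-C7 forms, N3-C2 forms, and the product is `CS(=O)(=O)[N:9]1[N:5]=[N:3][CH2:2][C@:7]12CCOC2=O`. Each path closes a new five-membered ring, and in each product C7 becomes a spiro centre shared by the lactone and the new ring. On either path the alkene bond between C2 and C7 drops to a single bond, and N9-N5 drops to a single bond as well.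

That leaves three things to settle. How long are the two new bonds at each transition state? How high is each barrier? And where do the two transition states differ in charge?

On either path the reacting atoms at the transition state form a ring of five atoms: N9, N5, N3 and the two alkene carbons. For the path that puts N3 on C7, the calculation finds that N3-C7 at the transition state of the substituted carbon at terminal nitrogen path, 2.26 Å, is longer than N9-C2, 2.04 Å. For the path that puts N9 on C7, N3-C2 at the transition state of the substituted carbon at substituted nitrogen path, 1.98 Å, is shorter than N9-C7, 2.22 Å.

Now the heights. Energies are given in electronic energy at ωB97M-V/def2-TZVP//B3LYP-D3(BJ)/def2-SVP in the gas phase and a barrier is counted from the separated molecules, unless something else is named. Set side by side, the barrier in electronic energy above the separated molecules at ωB97M-V/def2-TZVP//B3LYP-D3(BJ)/def2-SVP in the gas phase on the substituted carbon at terminal nitrogen path, 16.4 kcal/mol, and that on the substituted carbon at substituted nitrogen path, 15.5 kcal/mol, are about the same. Put as a gap, the barrier in electronic energy above the separated molecules at ωB97M-V/def2-TZVP//B3LYP-D3(BJ)/def2-SVP in the gas phase of the substituted carbon at substituted nitrogen path and that of the substituted carbon at terminal nitrogen path lie 0.9 kcal/mol apart, which counts as about the same. As to which nitrogen reaches C7, the substituted carbon at substituted nitrogen path and the substituted carbon at terminal nitrogen path lie too close to name a winner.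

Next come the atoms themselves, one at a time. The bond orders are of Wiberg's kind, in the IAO basis and the charges are IAO charges, at B3LYP-D3(BJ)/def2-SVP. N9 carries the methanesulfonyl group, and the charge on N9 at the transition state of the substituted carbon at substituted nitrogen path, -0.47 e, is more negative than that at the transition state of the substituted carbon at terminal nitrogen path, -0.41 e. At N3, the bare end of the chain, the charge on N3 at the transition state of the substituted carbon at terminal nitrogen path, -0.14 e, and that at the transition state of the substituted carbon at substituted nitrogen path, -0.12 e, are about the same. The alkene carbons remain to be read. On the path that puts N3 on C7, the transition state has a charge of -0.21 e on C2 at the transition state of the substituted carbon at terminal nitrogen path and a charge of -0.09 e on C7. On the path that puts N9 on C7, it has a charge of 0.00 e on C7 at the transition state of the substituted carbon at substituted nitrogen path and a charge of -0.25 e on C2.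

As for where these saddle points stand on their paths, the transition state is early in both paths. The two products differ in which nitrogen is bound to the spiro carbon C7, and for these two rings the reaction energy in electronic energy between the separate, relaxed molecules of the two sides at ωB97M-V/def2-TZVP//B3LYP-D3(BJ)/def2-SVP in the gas phase on the substituted carbon at substituted nitrogen path, -30.3 kcal/mol, is lower than that on the substituted carbon at terminal nitrogen path, -29.0 kcal/mol. As a second reading of the same two saddle points, the barrier in electronic energy above the separated molecules at B3LYP-D3(BJ)/def2-SVP in the gas phase on the substituted carbon at terminal nitrogen path, 8.6 kcal/mol, is higher than that on the substituted carbon at substituted nitrogen path, 6.6 kcal/mol.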